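What do the drawn structures say, taken alone? In `C=[C:5]=[C:7]([C-:8]=[NH2+:9])[C:4](C)=O` the atom C7 carries three neighbours: C5, which continues into a terminal methylene end; C8, drawn with a negative formal charge; and C4, the carbonyl carbon of an acetyl group. C8 is in turn joined to N9, which is drawn with a positive formal charge and two hydrogens. In `C=[C:5]=[C:7]=[C:8]([C:4](C)=O)[NH2:9]` the acetyl group stands on C8, next to N9, and the formal charges are gone.

Which bonds have to change for that? C4-C7 breaks. C4-C8 forms. The acetyl group therefore moves from one carbon to its neighbour. In the drawing C8-N9 drops to a single bond, and C8-C7 rises to a double bond. At the saddle point the reacting atoms C4, C7 and C8 form a ring of three atoms.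

What must be settled before any height is quoted? The convention comes in here: the level is B3LYP-D3(BJ)/def2-SVP in the gas phase and the energies are given in electronic energy, unless something else is named; a barrier is counted from the minimum at the reactant end of the path.

How high is the climb where the geometries were optimised? The calculation gives a barrier of 31.8 kcal/mol in electronic energy above the minimum at the reactant end of the path at B3LYP-D3(BJ)/def2-SVP in the gas phase. And where does the path end? It gives a reaction energy of -23.0 kcal/mol in electronic energy between the minima at the two ends of the path at B3LYP-D3(BJ)/def2-SVP in the gas phase.

How far does the number depend on the level that is named with it? Take the nearest name. There the calculation gives a barrier of 31.4 kcal/mol in electronic energy above the minimum at the reactant end of the path at B3LYP/def2-SVP//B3LYP-D3(BJ)/def2-SVP in the gas phase, and going from B3LYP-D3(BJ)/def2-SVP to B3LYP/def2-SVP//B3LYP-D3(BJ)/def2-SVP, in electronic energy in the gas phase, moves the barrier, counted from the minimum at the reactant end of the path, by 0.4 kcal/mol, which counts as about the same. For the two ends of the path it gives a reaction energy of -23.6 kcal/mol in electronic energy between the minima at the two ends of the path at B3LYP/def2-SVP//B3LYP-D3(BJ)/def2-SVP in the gas phase.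

What of the remaining level? The calculation gives a barrier of 34.1 kcal/mol in electronic energy above the minimum at the reactant end of the path at M06-2X/def2-TZVP//B3LYP-D3(BJ)/def2-SVP in the gas phase. For the two ends it gives a reaction energy of -20.7 kcal/mol in electronic energy between the minima at the two ends of the path at M06-2X/def2-TZVP//B3LYP-D3(BJ)/def2-SVP in the gas phase. As for the shift, going from B3LYP-D3(BJ)/def2-SVP to M06-2X/def2-TZVP//B3LYP-D3(BJ)/def2-SVP, in electronic energy in the gas phase, raises the barrier, counted from the minimum at the reactant end of the path, by 2.3 kcal/mol.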